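In `Clc1ccccc1/[CH:1]=[CH:8]\[O:5][CH2:3][C:9]#[CH:6]>>Clc1ccccc1[C@H:1]([CH:6]=[C:9]=[CH2:3])[CH:8]=[O:5]`, which bonds have to be made and broken, and how high is the barrier of the step?

The bond to be made is C1-C6 and the bond to be broken is O5-C3. The step drawn here, read from left to right, is a propargyl Claisen-type [3,3]-sigmatropic rearrangement to an allene.

Start with the reactant, an ether. One of the two carbons on O5 is C8, which bears one hydrogen and is joined by a double bond to C1. C1 bears one hydrogen and an aromatic ring, and that ring carries a chlorine ortho to the point of attachment. The other carbon on O5 is C3, a methylene carbon. C3 is joined to C9, which bears no hydrogen and is tied by a triple bond to C6, the terminal alkyne carbon with its one hydrogen. Read along the bonds, C1, C8, O5, C3, C9 and C6 make an open chain of six atoms, with C1 and C6 at its two ends.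

The new bond C1-C6 joins those ends, and at the saddle point the reacting atoms form a ring of six atoms. O5-C3 is lost in the same step. C8-O5 rises to a double bond and C1-C8 drops to a single bond. C3-C9 rises to a double bond and C9-C6 drops from a triple to a double bond. No bond of the aromatic ring changes.

In the product, C1 is a stereocentre bearing its hydrogen, the aromatic ring, the aldehyde carbon C8 and C6 of the new allene unit, whose other end, C3, is a terminal methylene.

Gas phase, electronic energies, barriers from the reactant at its lowest located minimum; the geometries come from B3LYP-D3(BJ)/def2-SVP. This step's barrier reads 31.3 kcal/mol at B3LYP/def2-SVP and 25.9 kcal/mol at B3LYP-D3(BJ)/def2-SVP, a move by -5.4 kcal/mol. In its class, 177 steps computed alike, the same change comes to -2.6 kcal/mol in the median and to between -4.3 kcal/mol and -1.2 kcal/mol in eight of ten: this step lies under the lower end of that span. Add the class's median to a barrier at B3LYP/def2-SVP: in eight of ten or more of these steps the sum lay within 1.7 kcal/mol of the barrier at B3LYP-D3(BJ)/def2-SVP; on a next step of the class allow for as much. For this step the sum is 28.7 kcal/mol and the barrier at B3LYP-D3(BJ)/def2-SVP 25.9 kcal/mol: 2.8 kcal/mol apart, outside the allowance; without the median added the miss is 5.4 kcal/mol; this step is one of the 177 steps counted.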